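The question: follow the step `FC(F)(F)[C:6]#[N+:4][O-:3].C1C[C:2](=[O:7])C1>>FC(F)(F)[C:6]1=[N:4][O:3][C:2]2(CCC2)[O:7]1` from its reactant end to its product end, and state which bonds change, where the transition state lies and how high it stands.

The ring in which the bonds change holds five atoms: C6, N4, O3, C2 and O7. As drawn, from left to right, this step is a 1,3-dipolar cycloaddition of a nitrile oxide to a carbonyl group. One partner, `FC(F)(F)[C:6]#[N+:4][O-:3]`, brings three of these atoms in a row. C6 carries the trifluoromethyl group and is triply bonded to N4. N4 bears the positive formal charge, and O3, bonded to N4, bears the negative one. C6 and O3 are the two ends of this chain. The other partner, `C1C[C:2](=[O:7])C1`, brings the remaining two atoms. Its four-membered ring consists of carbon atoms alone, and one of them carries a doubly bonded oxygen. That carbon is C2 and that oxygen is O7.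

Two bonds form, each joining an end of one partner to an end of the other: C6-O7 and O3-C2. In the product as drawn, `FC(F)(F)[C:6]1=[N:4][O:3][C:2]2(CCC2)[O:7]1`, O7-C2 drops to a single bond and C6-N4 is a double bond. N4 and O3 carry no formal charge there, and C2 belongs to both the new ring and the ring of carbon atoms. The trifluoromethyl group stays on C6.

The rest comes from the calculation. The level is B3LYP-D3(BJ)/def2-SVP in the gas phase and the energies are given in electronic energy, unless something else is named; a barrier is counted from the complex of the two partners. The bond orders are of Wiberg's kind, in the IAO basis and the charges are IAO charges.

The pairs to look at are C6 and O7, and O3 and C2. At 4% of the stretch of the path in which the bonds change the electronic energy at B3LYP-D3(BJ)/def2-SVP in the gas phase is 11.3 kcal/mol above the complex of the two partners, with C6-O7 at 2.23 Å (bond order 0.07), O3-C2 at 2.56 Å (0.06). The path has a single stage.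

Where on this path does the transition state lie? The transition state comes at 36% of the stretch of the path in which the bonds change. How high does it stand? The transition state carries a barrier of 19.8 kcal/mol in electronic energy above the complex of the two partners at B3LYP-D3(BJ)/def2-SVP in the gas phase, beside a barrier of 20.4 kcal/mol in electronic energy above the complex of the two partners at ωB97M-V/def2-TZVP//B3LYP-D3(BJ)/def2-SVP in the gas phase. How far have the bond changes come there? Judged by how far the bond changes have come at the transition state, 29% on average (under 40% early, over 60% late), the transition state is early; the per cent of the stretch says where it lies on the way, which is another measure.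

Next, look again at C6-O7 and O3-C2. At 76% of the stretch of the path in which the bonds change the electronic energy at B3LYP-D3(BJ)/def2-SVP in the gas phase is 4.4 kcal/mol below the complex of the two partners, with C6-O7 at 1.45 Å (bond order 0.92), O3-C2 at 1.86 Å (0.65). The point at 76% of that stretch is not the path's end: its energy stands 22.1 kcal/mol above the minimum at the product end of the path. The calculation gives a -26.5 kcal/mol reaction energy in electronic energy between the minima at the two ends of the path at B3LYP-D3(BJ)/def2-SVP in the gas phase. This step's reaction energy is better taken from ωB97M-V/def2-TZVP, which on the same geometries gives -35.7 kcal/mol.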